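Let us start with what is on the board. The reactant `[H]/N=[C:3]1\[O:4][CH2:8][O:2][CH2:9]1` is a ring of five atoms: C3, O4, C8, O2 and C9. C3 carries a nitrogen outside the ring, joined by a double bond, and that nitrogen bears a hydrogen. C8 is a methylene group that sits between the two ring oxygens, O4 and O2. C9 is the other methylene group, joined to O2 on one side and to C3 on the other.

On the product side we draw `[O+:2](=[CH2:8])[CH2-:9]` and `N=[C:3]=[O:4]`. Two ring bonds go: C3-C9 breaks and C8-O4 breaks. In the drawing C3-O4 rises to a double bond, and O2-C8 rises to a double bond as well. O2 ends with a formal positive charge and C9 with a formal negative one. The reacting atoms are the five ring atoms themselves.

What would one say from the drawing alone? The forecaster reasoned that the fragment with the formal charges is costly to make, and it reasoned that the transition state should therefore sit late and that the barrier should be high. The forecaster judged C8-O4 to be the easier bond to let go. It reasoned that a lone pair on O2 could support positive charge growing at C8, while negative charge on O4 could spread toward the nitrogen. Cutting C3-C9 at the outset would leave a carbanion at C9 with nothing to support it, the forecaster argued. So C8-O4 was expected to change before C3-C9. The forecaster pictured a charge-separated region on the way, and it concluded that the path would run in two stages through one transition state.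

Now we walk the path. Two conventions for our values: energies are given in electronic energy at B3LYP-D3(BJ)/def2-SVP in the gas phase, unless something else is named, and a barrier is counted from the minimum at the reactant end of the path; and by bond order is meant the Wiberg bond order in the IAO basis.

We look at the two ring bonds side by side, at a point on the way: 26% into the stretch of the path in which the bonds change, the electronic energy at B3LYP-D3(BJ)/def2-SVP in the gas phase stands at 33.5 kcal/mol above the minimum at the reactant end of the path; C3-C9 is 1.54 Å long (bond order 0.92), C8-O4 is 2.06 Å long (0.55).

What do we watch next? The carbon-carbon bond, and how much remains of the carbon-oxygen one. Further on, 74% into that stretch the energy stands at 62.7 kcal/mol; C3-C9 is 2.06 Å long (bond order 0.41), C8-O4 is 2.68 Å long (0.15).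

Where is the midpoint of each bond's change? C8-O4 reaches half of its change at 34% of the stretch of the path in which the bonds change, and C3-C9 reaches half of its change at 71% of that stretch. On the sequence, then: the blind forecast that C8-O4 would change before C3-C9 along the path holds: along the path C3-C9 lags behind C8-O4.

Does the path pause anywhere between the two events? The forecast that the path would run in two stages does not hold: the path has a single stage.

Where does the top lie? In the calculation, the transition state comes at 85% of the stretch of the path in which the bonds change. The blind forecast that the transition state would be late holds: judged by how far the bond changes have come, the transition state is late.

That leaves the height of the climb. The path's own top corresponds to a barrier of 64.4 kcal/mol in electronic energy above the minimum at the reactant end of the path at B3LYP-D3(BJ)/def2-SVP in the gas phase. Single-point energies on the same geometries give a barrier of 75.2 kcal/mol in electronic energy above the minimum at the reactant end of the path at ωB97M-V/def2-TZVP//B3LYP-D3(BJ)/def2-SVP in the gas phase. As for the height, the blind forecast of 62.0 kcal/mol for the barrier in electronic energy above the minimum at the reactant end of the path at B3LYP-D3(BJ)/def2-SVP in the gas phase was 2.4 kcal/mol too low.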